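Look at what is drawn before you think about energies. Take `N#C[C:1]#[N+:6][O-:4]`: C1 carries a cyano group and is joined to N6, and N6 carries O4. Now take `COC(=O)[CH:9]=[C:7](C)C`: C9 carries one hydrogen and the methoxycarbonyl group, and C7, at the other end of the double bond, carries two methyl groups.

How can these two molecules meet? C1 and O4 are the two ends that must each find an alkene carbon, and you can pair them in two ways. On the methoxycarbonyl-bearing carbon at carbon path, drawn as `N#C[C:1]#[N+:6][O-:4].COC(=O)[CH:9]=[C:7](C)C>>COC(=O)[C@@H:9]1[C:1](C#N)=[N:6][O:4][C:7]1(C)C`, C1-C9 forms and O4-C7 forms, giving `COC(=O)[C@@H:9]1[C:1](C#N)=[N:6][O:4][C:7]1(C)C`. On the methoxycarbonyl-bearing carbon at oxygen path the pairing is crossed: C1-C7 forms and O4-C9 forms, giving `COC(=O)[C@@H:9]1[O:4][N:6]=[C:1](C#N)[C:7]1(C)C`. Either way the cyano group stays on C1, C9 keeps its hydrogen and its ester group, and C7 keeps its two methyl groups. Both ways, C9-C7 drops to a single bond, C1-N6 drops from a triple to a double bond, and the new ring holds five atoms: C1, N6, O4, C7 and C9.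

What would you expect from the structures alone? The forecaster reasoned that the cyano group would make C1 the electrophilic end of the dipole. The forecaster mistook C7 for the nucleophilic end of the alkene and C9 for the electron-poor end, when in fact the ester group makes C7 the electron-poor end. From that mistaken premise, on electronic grounds alone, one would expect C1 to seek C7. The forecaster argued that the bond at C1 should be the more advanced of the two new bonds. It reasoned that the two methyl groups on C7 would then press hard against C1, and that the oxygen end would tolerate them. C9 should offer C1 an open site beside its one hydrogen and its ester group. The forecaster judged that this relief at C1 would outweigh the supposed orbital preference. The forecaster expected that the methoxycarbonyl-bearing carbon at carbon path would have the lower barrier, by a gap that it named in figures.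

Unless something else is named, an energy here is an electronic energy at ωB97M-V/def2-TZVP on geometries from B3LYP-D3(BJ)/def2-SVP in the gas phase, and a barrier is counted from the separated molecules. The blind forecast that the methoxycarbonyl-bearing carbon at carbon path would have the lower barrier holds: the barrier in electronic energy above the separated molecules at ωB97M-V/def2-TZVP//B3LYP-D3(BJ)/def2-SVP in the gas phase on the methoxycarbonyl-bearing carbon at carbon path, 11.7 kcal/mol, is lower than that on the methoxycarbonyl-bearing carbon at oxygen path, 14.7 kcal/mol. On the size of the gap, the blind forecast of 3.0 kcal/mol for the gap by which the methoxycarbonyl-bearing carbon at carbon path would lie below the other, both barriers taken in electronic energy above the separated molecules at ωB97M-V/def2-TZVP//B3LYP-D3(BJ)/def2-SVP in the gas phase, came out exactly right, which counts as a hit.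

So where do the two paths stand in the calculation? The methoxycarbonyl-bearing carbon at carbon path is favoured over the methoxycarbonyl-bearing carbon at oxygen path, of the paths computed. Put as one number, the barrier in electronic energy above the separated molecules at ωB97M-V/def2-TZVP//B3LYP-D3(BJ)/def2-SVP in the gas phase of the methoxycarbonyl-bearing carbon at oxygen path lies 3.0 kcal/mol above that of the methoxycarbonyl-bearing carbon at carbon path.

Now walk up to each transition state. At each one the reacting atoms form a ring of five atoms, and the ester carbonyl group is s-cis to the reacting C9-C7 double bond. The bond orders are of Wiberg's kind, in the IAO basis, at B3LYP-D3(BJ)/def2-SVP.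

How far have the new bonds come on the path through C1-C9? C1-C9 has made 28% of its change in bond order at the transition state of the methoxycarbonyl-bearing carbon at carbon path, and O4-C7 has made 22% of its change in bond order. Turn now to the crossed pairing. C1-C7 has made 32% of its change in bond order at the transition state of the methoxycarbonyl-bearing carbon at oxygen path, and O4-C9 has made 22% of its change in bond order.

Where on the way do these saddle points lie? The transition state is early in both paths. Do you see a gap between them in overall progress? The mean share of their change in bond order that the two forming bonds have made at the transition state of the methoxycarbonyl-bearing carbon at carbon path, 25%, and that at the transition state of the methoxycarbonyl-bearing carbon at oxygen path, 27%, are about the same. And how evenly do the two new bonds move on each path? The synchronicity at the transition state of the methoxycarbonyl-bearing carbon at carbon path, 0.89, is larger than that at the transition state of the methoxycarbonyl-bearing carbon at oxygen path, 0.81.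

What about the products you drew at the start? The reaction energy in electronic energy between the separate, relaxed molecules of the two sides at ωB97M-V/def2-TZVP//B3LYP-D3(BJ)/def2-SVP in the gas phase on the methoxycarbonyl-bearing carbon at carbon path, -51.5 kcal/mol, is lower than that on the methoxycarbonyl-bearing carbon at oxygen path, -47.6 kcal/mol.

One question remains: how do the barriers compare in the calculation that gave the geometries? The barrier in electronic energy above the separated molecules at B3LYP-D3(BJ)/def2-SVP in the gas phase on the methoxycarbonyl-bearing carbon at oxygen path, 11.3 kcal/mol, is higher than that on the methoxycarbonyl-bearing carbon at carbon path, 8.2 kcal/mol.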